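Notes to self on `CC(=O)/[C:6](C)=[C:4](/[NH2:7])[CH3:1]>>CC(=O)[C:6](C)([C-:4]=[NH2+:7])[CH3:1]`. Start with what sits where in `CC(=O)/[C:6](C)=[C:4](/[NH2:7])[CH3:1]`. C6 and C4 are joined by a double bond. C6 carries the acetyl group and a methyl group. C4 carries the amino nitrogen N7 and the methyl carbon C1. In `CC(=O)[C:6](C)([C-:4]=[NH2+:7])[CH3:1]` that methyl carbon has moved over to the neighbouring carbon: C1-C4 breaks and C1-C6 forms. C6 ends up with four carbon neighbours, namely the acetyl carbon, two methyl groups and C4. C4 is left with only two neighbours, C6 and N7, and is drawn with a formal negative charge next to a formally positive N7. As drawn, C6-C4 drops to a single bond and C4-N7 rises to a double bond. At the saddle point the reacting atoms C1, C4 and C6 make a ring of three atoms, the methyl carbon bridging the two carbons it travels between.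

The geometries, saddle point and the minima on both sides, come from B3LYP-D3(BJ)/def2-SVP; every other level is a single point on them. On conventions: what follows is electronic energy at B3LYP-D3(BJ)/def2-SVP in the gas phase wherever nothing else is named, with each barrier counted from the minimum at the reactant end of the path.

Questions to keep open. How much does the barrier of this methyl shift move when the level changes? Which way does each change go? What does the dispersion term do on its own?

Shifts come ahead of the absolute values. On the dispersion term, the calculation gives that at B3LYP-D3(BJ)/def2-SVP, in electronic energy, the D3(BJ) dispersion term moves the barrier, counted from the minimum at the reactant end of the path, by 0.2 kcal/mol, which counts as about the same. For the next level, the calculation gives that going from B3LYP-D3(BJ)/def2-SVP to M06-2X/def2-TZVP//B3LYP-D3(BJ)/def2-SVP, in electronic energy in the gas phase, lowers the barrier, counted from the minimum at the reactant end of the path, by 1.9 kcal/mol. For the remaining level, going from B3LYP-D3(BJ)/def2-SVP to ωB97M-V/def2-TZVP//B3LYP-D3(BJ)/def2-SVP, in electronic energy in the gas phase, lowers the barrier, counted from the minimum at the reactant end of the path, by 3.1 kcal/mol.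

Now the barriers themselves, same order of levels. The calculation gives that on the geometries optimised at B3LYP-D3(BJ)/def2-SVP, the saddle point's and those of the minima on both sides, the barrier in electronic energy above the minimum at the reactant end of the path in the gas phase comes to 78.1 kcal/mol at B3LYP-D3(BJ)/def2-SVP, 78.3 kcal/mol at B3LYP/def2-SVP, 76.1 kcal/mol at M06-2X/def2-TZVP and 74.9 kcal/mol at ωB97M-V/def2-TZVP.

Reaction energies get their own paragraph. How high does the product minimum lie above the reactant minimum? At the geometry's own level the calculation gives a reaction energy in electronic energy between the minima at the two ends of the path at B3LYP-D3(BJ)/def2-SVP in the gas phase that comes to 41.3 kcal/mol. With the dispersion term left out it gives a reaction energy in electronic energy between the minima at the two ends of the path at B3LYP/def2-SVP//B3LYP-D3(BJ)/def2-SVP in the gas phase that comes to 41.8 kcal/mol. Next comes a reaction energy in electronic energy between the minima at the two ends of the path at M06-2X/def2-TZVP//B3LYP-D3(BJ)/def2-SVP in the gas phase that comes to 38.3 kcal/mol. The remaining single point gives a reaction energy in electronic energy between the minima at the two ends of the path at ωB97M-V/def2-TZVP//B3LYP-D3(BJ)/def2-SVP in the gas phase that comes to 36.1 kcal/mol.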